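Look at `C1COC(C[CH2:9][N+:4]#[C-:7])O1` with me, and start at C9. What sits on it? C9 is a methylene carbon, and it carries the isocyanide group through N4. N4 bears the formal plus charge, and C7, at the far end of the group, bears the formal minus charge. On its other side, C9 is joined to a second methylene, and that carbon is joined to a ring carbon standing between two oxygens in a five-membered ring.

Now look at `C1COC(C[CH2:9][C:7]#[N:4])O1`. The ring and the chain are still there, but C9 now holds C7, and N4 is the far end of a cyano group. So what has to happen? C9-N4 breaks and C9-C7 forms.

The step drawn here, read from left to right, is a rearrangement of an isocyanide to a nitrile.

The saddle point and the minima on both sides were optimised at B3LYP-D3(BJ)/def2-SVP in gas phase. Each other level you meet here is a single point on those geometries. That leaves three questions open. How high is the barrier at each level? How far does the number differ from level to level? And how much energy separates the two sides?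

You need one convention in hand before any energy: barriers are counted from the reactant at its lowest located minimum; unless something else is named they are given in electronic energy, in the gas phase, at B3LYP-D3(BJ)/def2-SVP.

Take the shifts in the barrier before the barriers themselves. In electronic energy in the gas phase, the change from B3LYP-D3(BJ)/def2-SVP to M06-2X/6-311+G(d,p)//B3LYP-D3(BJ)/def2-SVP lowers the barrier, counted from the reactant at its lowest located minimum, by 5.0 kcal/mol. Now the other single-point level, with the same question in mind. In electronic energy in the gas phase, the change from B3LYP-D3(BJ)/def2-SVP to ωB97X-D/def2-SVP//B3LYP-D3(BJ)/def2-SVP raises the barrier, counted from the reactant at its lowest located minimum, by 1.1 kcal/mol.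

Now for the barriers, for this one saddle point. The barrier in electronic energy above the reactant at its lowest located minimum in the gas phase, always with the saddle point and the minima on both sides as optimised at B3LYP-D3(BJ)/def2-SVP, comes to 44.2 kcal/mol at B3LYP-D3(BJ)/def2-SVP, 39.2 kcal/mol at M06-2X/6-311+G(d,p) and 45.3 kcal/mol at ωB97X-D/def2-SVP.

One question remains, and it concerns the two ends of the step. How much energy separates the isocyanide from the nitrile? The calculation has a reaction energy of -20.5 kcal/mol in electronic energy between the separate, relaxed molecules of the two sides at B3LYP-D3(BJ)/def2-SVP in the gas phase. Next comes a reaction energy of -20.9 kcal/mol in electronic energy between the separate, relaxed molecules of the two sides at M06-2X/6-311+G(d,p)//B3LYP-D3(BJ)/def2-SVP in the gas phase. The third entry is a reaction energy of -20.3 kcal/mol in electronic energy between the separate, relaxed molecules of the two sides at ωB97X-D/def2-SVP//B3LYP-D3(BJ)/def2-SVP in the gas phase.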